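Given the step `COc1cccc[n:6]1.C1CC1[C:2](=[O:7])[O:3][OH:8]>>COc1cccc[n+:6]1[O-:8].C1CC1[C:2]([OH:7])=[O:3]`, which bonds change, in what order, and how high is the barrier?

In the pyridine, N6 is the ring nitrogen, and a methoxy group sits on the ring carbon next to it. In the peracid, C2 bears the cyclopropyl ring, the doubly bonded O7 and the oxygen O3. O3 is joined to O8, and O8 carries H8. Two bonds form, N6-O8 and H8-O7, and two break, O8-H8 and O8-O3. C2-O7 drops to a single bond and O3-C2 rises to a double bond. In the N-oxide as drawn, N6 carries a positive and O8 a negative formal charge.

As drawn, from left to right, this step is an oxidation of a pyridine at nitrogen to its N-oxide by a peracid.

From the structures one would expect the lone pair on N6 to attack O8 and displace O3. The forecaster reasoned that these heavy atoms should set the barrier. H8 would stay on O8 until O8-O3 was largely broken, and only then should it pass to O7. O8-O3 was thus expected to change before O8-H8. The path was expected to run in two stages through one transition state, the nitrogen-oxygen substitution and then the proton relay. The forecaster judged that the transition state would be central. The forecaster reasoned that the cyclopropyl group should leave the peracid an oxidant of ordinary reactivity. It reasoned that the methoxy group should make N6 a slightly weaker nucleophile than the nitrogen of a bare pyridine. The forecaster guessed a barrier somewhat above that of a bare pyridine.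

Now for the computed path. What follows is electronic energy at B3LYP-D3(BJ)/def2-SVP in the gas phase, with each barrier counted from the complex of the two partners, wherever nothing else is named. By bond order is meant the Wiberg bond order in the IAO basis.

Take N6-O8 and O8-O3: once 2% of the stretch of the path in which the bonds change lies behind, the electronic energy at B3LYP-D3(BJ)/def2-SVP in the gas phase has come to 16.6 kcal/mol above the complex of the two partners; N6-O8 measures 2.18 Å (bond order 0.10), H8-O7 measures 1.76 Å (0.09), O8-H8 measures 0.99 Å (0.74), O8-O3 measures 1.52 Å (0.87).

Where does the transition state lie? 45% of the stretch of the path in which the bonds change lies before the transition state. The blind forecast that the transition state would be central does not hold: early or late is judged here by the bond orders: on average the four forming and breaking bonds have come 31% of their way at the transition state (early under 40%, late over 60%), which makes it early; the place on the way, in per cent of the stretch, is a second measure.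

How high does it stand? The calculation gives a 34.2 kcal/mol barrier in electronic energy above the complex of the two partners at ωB97M-V/def2-TZVP//B3LYP-D3(BJ)/def2-SVP in the gas phase. Beside it stands a 27.2 kcal/mol barrier in electronic energy above the complex of the two partners at B3LYP-D3(BJ)/def2-SVP in the gas phase. The blind forecast of 17.0 kcal/mol for the barrier in electronic energy above the complex of the two partners at B3LYP-D3(BJ)/def2-SVP in the gas phase proved 10.2 kcal/mol too low.

In what sequence do O8-O3 and O8-H8 change? The blind forecast that O8-O3 would change before O8-H8 along the path holds: along the path O8-H8 lags behind O8-O3. O8-O3 has made half of its change by 40% of the stretch of the path in which the bonds change, and O8-H8 has made half of its change by 90% of that stretch. As to the shape of the path, the blind forecast that the path would run in two stages does not hold: the path runs in one stage.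

Turn now to O8-H8 and H8-O7: once 73% of the stretch of the path in which the bonds change lies behind, the electronic energy at B3LYP-D3(BJ)/def2-SVP in the gas phase has come to 20.2 kcal/mol above the complex of the two partners; N6-O8 measures 1.54 Å (bond order 0.85), H8-O7 measures 1.50 Å (0.26), O8-H8 measures 1.08 Å (0.60), O8-O3 measures 2.18 Å (0.12).

The path goes on beyond the point at 73% of that stretch: the energy there is still 41.7 kcal/mol above the minimum at the product end of the path. The step comes with a -21.5 kcal/mol reaction energy in electronic energy between the minima at the two ends of the path at B3LYP-D3(BJ)/def2-SVP in the gas phase.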